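Two bonds have to be made when `[N-:9]=[N+:3]=[O:5]` meets `COC(=O)CC[C:2]#[CH:4]`: O5 must bond to one carbon of the triple bond, and N9 to the other. As drawn, N9 bears the negative formal charge, N3 the positive one, and O5 is doubly bonded to N3. Nothing is marked to break: O5-N3, N3-N9 and C2-C4 all stay in the product as bonds of a five-membered ring. The two carbons are told apart by what they carry. C2 bears the chain, with two methylene groups leading to the ester group, and C4 bears a hydrogen. No bond of the ester group is among those that form.

Which carbon goes to which end of the oxygen-nitrogen-nitrogen unit? There are two answers. On the substituted carbon at oxygen path, O5-C2 and N9-C4 form, as in `[N-:9]=[N+:3]=[O:5].COC(=O)CC[C:2]#[CH:4]>>COC(=O)CC[c:2]1[o:5][n:3][n:9][cH:4]1`, and the ring that closes is `COC(=O)CC[c:2]1[cH:4][n:9][n:3][o:5]1`. On the substituted carbon at nitrogen path, O5-C4 and N9-C2 form, as in `[N-:9]=[N+:3]=[O:5].COC(=O)CC[C:2]#[CH:4]>>COC(=O)CC[c:2]1[n:9][n:3][o:5][cH:4]1`, and the ring that closes is `COC(=O)CCc1conn1`. In the one product the chain-bearing carbon is bonded to oxygen, in the other to nitrogen.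

Three questions stay open. How high is the barrier on each path? Is one of the two paths set apart from the other by its barrier? How do the two forming bonds stand to each other at each transition state?

Where do the saddle points lie? Each holds the reacting atoms in a ring of five atoms. By bond order is meant the Wiberg bond order in the IAO basis, by charge the IAO charge, at B3LYP-D3(BJ)/def2-SVP. On that measure, the transition state is early in both paths.

Now the heights. The level is ωB97M-V/def2-TZVP//B3LYP-D3(BJ)/def2-SVP in the gas phase, the energies are given in electronic energy and a barrier is counted from the separated molecules, unless something else is named. Both paths leave from one and the same pair of molecules. The barrier in electronic energy above the separated molecules at ωB97M-V/def2-TZVP//B3LYP-D3(BJ)/def2-SVP in the gas phase on the substituted carbon at nitrogen path, 28.7 kcal/mol, and that on the substituted carbon at oxygen path, 28.4 kcal/mol, are about the same. How wide is the gap between them? The barrier in electronic energy above the separated molecules at ωB97M-V/def2-TZVP//B3LYP-D3(BJ)/def2-SVP in the gas phase of the substituted carbon at oxygen path and that of the substituted carbon at nitrogen path lie 0.3 kcal/mol apart, which counts as about the same. As for a verdict, the substituted carbon at oxygen path and the substituted carbon at nitrogen path lie too close to name a winner.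

And the products? Each path ends in its own ring. The reaction energy in electronic energy between the separate, relaxed molecules of the two sides at ωB97M-V/def2-TZVP//B3LYP-D3(BJ)/def2-SVP in the gas phase on the substituted carbon at nitrogen path, -46.6 kcal/mol, and that on the substituted carbon at oxygen path, -47.2 kcal/mol, are about the same.

What sets the two transition states apart? The two paths are about the same in the mean share of their change in bond order that the two forming bonds have made and the charge on O5, all at the transition state. That leaves the balance between the two forming bonds. The synchronicity at the transition state of the substituted carbon at nitrogen path, 0.91, is larger than that at the transition state of the substituted carbon at oxygen path, 0.83. Looking at the nitrogen path alone, at the transition state of the substituted carbon at nitrogen path, N9-C2 and O5-C4 are about equally far along.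

Do the atoms that take up the new bonds carry different charges? The nitrogen end comes next. The charge on N9 at the transition state of the substituted carbon at oxygen path, -0.14 e, is more positive than that at the transition state of the substituted carbon at nitrogen path, -0.17 e. Then the two carbons. The oxygen path has 0.03 e on C2 at the transition state of the substituted carbon at oxygen path and -0.22 e on C4. The nitrogen path has -0.02 e on C2 at the transition state of the substituted carbon at nitrogen path and -0.16 e on C4.

A second pair of heights comes from the step that gave the geometries. The barrier in electronic energy above the separated molecules at B3LYP-D3(BJ)/def2-SVP in the gas phase on the substituted carbon at nitrogen path, 23.2 kcal/mol, and that on the substituted carbon at oxygen path, 22.9 kcal/mol, are about the same.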